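Start with the groups on the reacting atoms in the drawing: `O=[S@:9](c1ccccn1)[O:3][CH2:4][C:7]#[CH:8]>>O=[S@@:9](c1ccccn1)([CH:8]=[C:7]=[CH2:4])=[O:3]`. As drawn, from left to right, this step is a [2,3] rearrangement of a propargyl sulfinate to an allenyl sulfone. The reactant `O=[S@:9](c1ccccn1)[O:3][CH2:4][C:7]#[CH:8]` is an ester of a sulfinic acid. S9 carries a pyridine ring, joined through the ring carbon next to the nitrogen, an unlabelled oxygen held by a double bond, and O3 held by a single bond. O3 is bonded to the methylene carbon C4, C4 is joined to the alkyne carbon C7, and C7 is triple-bonded to C8, the end of the chain, which carries one hydrogen. The product `O=[S@@:9](c1ccccn1)([CH:8]=[C:7]=[CH2:4])=[O:3]` is a sulfone with an allene on sulfur. S9 there carries four groups: the pyridine ring, two oxygens held by double bonds, and C8. The allene runs from C8, with its one hydrogen, through C7, which carries no hydrogen, to C4, a methylene end. On the way to the product, C8-S9 forms, joining sulfur to the alkyne end of the chain, and C4-O3 breaks. O3-S9 rises to a double bond. C7-C4 rises to a double bond, and C8-C7, triple in the reactant, is a double bond in the product. At the transition state the reacting atoms form a ring of five atoms. Both levels are run on one set of geometries, from B3LYP-D3(BJ)/def2-SVP; each reaction energy is taken between the reactant and the product, each at its lowest located minimum; electronic energies in the gas phase are used throughout. The reaction energy of this step is -8.1 kcal/mol at M06-2X/def2-TZVP, -11.1 kcal/mol at ωB97M-V/def2-TZVP; the shift is -3.0 kcal/mol. Among the 78 steps counted for this class, the shift has its median at -3.1 kcal/mol; -3.6 kcal/mol to -2.5 kcal/mol holds eight of ten; this step is among those counted and lies inside that span. For a further step of this class, take 3.1 kcal/mol off the value at M06-2X/def2-TZVP, and the result estimates its reaction energy at ωB97M-V/def2-TZVP, allowing 0.6 kcal/mol, as far as that span reaches from the median; such a margin covers the move from one level to the other and says nothing of the error left at the second. This step by the rule: -8.1 kcal/mol less 3.1 kcal/mol comes to -11.2 kcal/mol; the value computed at ωB97M-V/def2-TZVP is -11.1 kcal/mol; the difference, 0.1 kcal/mol, is inside the margin.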